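On seeing `C/[CH:4]=[CH:8]\O.N[CH:7]=[O:2]>>C[CH:4]1[O:2][CH:7](N)[CH:8]1O`, the forecaster thought of a thermal two-plus-two cycloaddition. Partner A is `C/[CH:4]=[CH:8]\O`, which bears C4 and C8, and partner B is `N[CH:7]=[O:2]`, which bears O2 and C7. As drawn, C4 carries the methyl group, C8 the hydroxyl group and C7 the amino group. C8-C7 and C4-O2 are the new bonds, and the product holds a four-membered ring built from C4, O2, C7 and C8. C8-C4 drops to a single bond, and C7-O2 drops to a single bond.

The forecaster reasoned that two double bonds closing onto each other cannot approach in a geometry that keeps both new bonds well overlapped. It reasoned that the orbitals of such an approach do not match in symmetry, and it concluded that the closure should be intrinsically difficult. The forecaster judged that the substituents should modulate this difficulty only modestly. The hydroxyl group on C8 should make partner A electron rich, with the excess density expected on C4. The amino group should push density into the carbonyl group of partner B, and that should make partner B a poor electrophile. The forecaster reasoned that the polarity of the two partners does not cooperate strongly when C4 attaches to the oxygen O2. It expected little stabilization from charge transfer, and it built its estimate of the barrier on that expectation. For the two new bonds, the forecaster thought of C7 as the natural electrophilic site. It expected the hydroxyl and amino groups to help polarize the contact between C8 and C7. It therefore expected C8-C7 to be the shorter contact, with C4-O2 slightly longer. Both bonds should be partly formed at the saddle point, with the ring not yet closed, and the forecaster concluded that the transition state would be central.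

The optimised saddle point has a single imaginary frequency of 991i cm-1, and the path runs in one stage. At this point the reacting atoms form a ring of four atoms. The carbon-carbon contact comes out with a C8-C7 distance of 2.01 Å at the transition state. The forecast of 2.00 Å for C8-C7 was 0.01 Å too short, which counts as a hit. The carbon-oxygen contact comes out with a C4-O2 distance of 1.94 Å. The forecast of 2.12 Å for C4-O2 was 0.18 Å too long. The ring closes with a C8-C7 distance of 1.56 Å at the product end of the path and a C4-O2 distance of 1.45 Å. C8-C7 makes up 59% of the stretching of the two forming bonds in the imaginary mode, and C4-O2 makes up 41% of the stretching of the two forming bonds in the imaginary mode.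

The next question is how far the bonds have come. Charges are IAO charges and bond orders are Wiberg bond orders in the IAO basis, at B3LYP-D3(BJ)/def2-SVP. The saddle point has a C8-C7 bond order of 0.43 at the transition state and a C4-O2 bond order of 0.38. The old double bonds show a C8-C4 bond order of 1.22 and a C7-O2 bond order of 1.22. C8-C7 has made 46% of its change in bond order, and C4-O2 has made 41% of its change in bond order. The two forming bonds have made 44% of their change in bond order on average, and the structure has a synchronicity of 0.95 at the transition state. The blind forecast that the transition state would be central holds: the saddle point is central.

The frontier orbitals of the two partners come next. Between them, the gap from the HOMO of partner A to the LUMO of partner B at B3LYP-D3(BJ)/def2-SVP, 6.6 eV, is smaller than the gap from the HOMO of partner B to the LUMO of partner A at B3LYP-D3(BJ)/def2-SVP, 8.1 eV. The energies follow from here. Unless something else is named, an energy here is an electronic energy at ωB97M-V/def2-TZVP on geometries from B3LYP-D3(BJ)/def2-SVP in the gas phase, and a barrier is counted from the separated molecules. Reaching the saddle point costs each partner energy, and the electronic distortion energy of partner A at B3LYP-D3(BJ)/def2-SVP in the gas phase, 15.2 kcal/mol, is smaller than that of partner B, 20.0 kcal/mol. The 15.2 kcal/mol of electronic energy to distort partner A, the 20.0 kcal/mol of electronic energy to distort partner B and the electronic interaction energy of 24.5 kcal/mol between them add up to the barrier of 59.7 kcal/mol in electronic energy above the separated molecules at B3LYP-D3(BJ)/def2-SVP in the gas phase. The remaining question is how high the step climbs. On the geometries optimised at B3LYP-D3(BJ)/def2-SVP, the saddle point's and those of the minima on both sides, the barrier in electronic energy above the separated molecules in the gas phase comes to 59.7 kcal/mol at B3LYP-D3(BJ)/def2-SVP, 62.9 kcal/mol at M06-2X/def2-TZVP and 61.8 kcal/mol at ωB97M-V/def2-TZVP. The blind forecast of 42.0 kcal/mol for the barrier in electronic energy above the separated molecules at ωB97M-V/def2-TZVP//B3LYP-D3(BJ)/def2-SVP in the gas phase was 19.8 kcal/mol too low.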